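`[CH2:7]=[N+:1]=[N-:3].O=C1N(C2CC2)C(=O)[CH:2]=[CH:8]1`

Let us walk through a cycloaddition atom by atom. Start with the ring of five atoms in which everything happens: C7, N1 and N3 from one partner, C2 and C8 from the other. The three-atom partner is `[CH2:7]=[N+:1]=[N-:3]`, a methylene end C7 joined to N1, which carries the formal positive charge, and then the terminal N3 with the formal negative charge. The two-atom partner is `O=C1N(C2CC2)C(=O)[CH:2]=[CH:8]1`, an imide ring of five atoms whose nitrogen bears a cyclopropyl group; C2 and C8 are the two ends of its carbon-carbon double bond, and each of them sits next to a carbonyl group.

What has to happen? Read it off the product, `O=C1N(C2CC2)C(=O)[C@@H:2]2[N:3]=[N:1][CH2:7][C@H:8]12`. The bond C7-C8 forms. The bond N3-C2 forms as well. As drawn, C8-C2 drops to a single bond, and C7-N1 drops to a single bond too. The two nitrogen atoms stay joined by a double bond in the drawing. So a new ring is fused onto the imide ring along the bond between C2 and C8.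

That leaves you with questions which the drawing cannot answer. Where on the way does the transition state lie? How high is it? How far has each of the two new bonds come at a given place on the way? And does the path have an intermediate stop or none?

Two conventions are needed for what comes now. For the energies, the level is B3LYP-D3(BJ)/def2-SVP in the gas phase and the energies are given in electronic energy, unless something else is named; a barrier is counted from the complex of the two partners. For the bonds, by bond order is meant the Wiberg bond order in the IAO basis, by charge the IAO charge.

Now follow the path from the reactant end. Look at the two gaps that are to close, from C7 to C8 and from N3 to C2. In the computed path, 1% into the stretch of the path in which the bonds change, the electronic energy at B3LYP-D3(BJ)/def2-SVP in the gas phase stands at 3.3 kcal/mol above the complex of the two partners; C7-C8 is 2.70 Å long (bond order 0.07), N3-C2 is 2.74 Å long (0.05).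

Where is the top? According to the calculation, the transition state lies at 38% of the stretch of the path in which the bonds change. Keep your eye on the same two gaps there: 38% into the stretch of the path in which the bonds change, the electronic energy at B3LYP-D3(BJ)/def2-SVP in the gas phase stands at 10.8 kcal/mol above the complex of the two partners; C7-C8 is 2.17 Å long (bond order 0.37), N3-C2 is 2.40 Å long (0.24). And how is that position to be judged? Here judged by how far the bond changes have come, the transition state is early.

How high is the top, then? The optimised structures yield a barrier in electronic energy above the complex of the two partners at B3LYP-D3(BJ)/def2-SVP in the gas phase that comes to 10.8 kcal/mol. Single-point energies on the same geometries yield a barrier in electronic energy above the complex of the two partners at ωB97M-V/def2-TZVP//B3LYP-D3(BJ)/def2-SVP in the gas phase that comes to 12.5 kcal/mol.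

Next, ask for each new bond where it passes the midpoint of its own change. For the carbon-carbon bond, C7-C8 reaches half of its change at 45% of the stretch of the path in which the bonds change. For the nitrogen-carbon bond, N3-C2 reaches half of its change at 59% of that stretch.

Is there a stop on the way? As computed, the path runs in one stage.

Now go past the top toward the product side and look once again at both new bonds, their lengths and their bond orders, and at the energy. There, 75% into the stretch of the path in which the bonds change, the electronic energy at B3LYP-D3(BJ)/def2-SVP in the gas phase stands at 10.2 kcal/mol below the complex of the two partners; C7-C8 is 1.63 Å long (bond order 0.90), N3-C2 is 2.03 Å long (0.63).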